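`Fc1ccccc1[C:6]#[N+:4][S-:3].FC(F)[C:2]#[CH:1]>>Fc1ccccc1-[c:6]1[n:4][s:3][c:2](C(F)F)[cH:1]1`

`Fc1ccccc1[C:6]#[N+:4][S-:3].COC[C:2]#[CH:1]>>COC[c:2]1[s:3][n:4][c:6](-c2ccccc2F)[cH:1]1`

Read from left to right, both reactions drawn here are of one class: each is a 1,3-dipolar cycloaddition of a nitrile sulfide to an alkyne.

Both the difluoromethyl member and the methoxymethyl member start from one and the same nitrile sulfide, `Fc1ccccc1[C:6]#[N+:4][S-:3]`. Its reacting chain runs C6, N4, S3: C6 carries a phenyl ring with a fluorine ortho to the point of attachment and is triple-bonded to N4, which bears the formal positive charge, while S3 bears the formal negative charge. The partner in each member is a terminal alkyne, in which C1 carries a hydrogen and C2 carries the substituent. Two bonds form in both reactions, C6-C1 and S3-C2, and no bond breaks. C6-N4 and C1-C2, each drawn triple in the reactants, remain as ring bonds in the products.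

The one change lies on C2, an atom that gains a bond. The alkyne of the difluoromethyl member, `C#CC(F)F`, has there a carbon bearing two fluorines and a hydrogen. The alkyne of the methoxymethyl member, `C#CCOC`, has there a methylene carbon bearing a methoxy oxygen.

The products, `Fc1ccccc1-[c:6]1[cH:1][c:2](C(F)F)[s:3][n:4]1` and `COC[c:2]1[cH:1][c:6](-c2ccccc2F)[n:4][s:3]1`, are isothiazoles, each a five-membered ring of one sulfur, one nitrogen and three carbons. In each ring, S3 is bonded to N4, and C1 keeps its hydrogen between C2 and C6. The fluorophenyl ring stays on C6, and the varied group stays on C2, beside S3.

Every barrier below is an electronic energy in the gas phase; at 1.0 kcal/mol or less a gap counts as too close to call; each structure is the one optimised at B3LYP-D3(BJ)/def2-SVP, whatever the level of its energy; either member's barrier starts from the separated molecules.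

At M06-2X/def2-TZVP, the difluoromethyl member has a barrier of 9.8 kcal/mol and the methoxymethyl member one of 10.9 kcal/mol; between the two lies a gap of 1.1 kcal/mol, the difluoromethyl member being the lower.

At ωB97M-V/def2-TZVP the calculation gives 8.3 kcal/mol for the difluoromethyl member and 9.1 kcal/mol for the methoxymethyl member, a gap of 0.8 kcal/mol: too close to call.

Going from M06-2X/def2-TZVP to ωB97M-V/def2-TZVP, the barrier of the difluoromethyl member moves by -1.5 kcal/mol, that of the methoxymethyl member by -1.8 kcal/mol; the gap, the methoxymethyl member's barrier less the difluoromethyl member's, goes from +1.1 kcal/mol to +0.8 kcal/mol: a move of 0.3 kcal/mol.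

Over 363 counted pairs, made of 281 reactions of this class, the same change of level moves a barrier by 1.9 kcal/mol in the median and a pair's gap by 0.1 kcal/mol, sizes without sign; eight of ten gaps move by 0.4 kcal/mol or less; counted over the 131 pairs whose gap is called at M06-2X/def2-TZVP: the same order at ωB97M-V/def2-TZVP in 108, the other order in none, too close to call in 23; this pair is one of those counted.

Where a further pair of the class comes in, the gap at ωB97M-V/def2-TZVP is usually found within 0.4 kcal/mol of the gap at M06-2X/def2-TZVP; a barrier by itself moves by 1.9 kcal/mol in the median, at least twice as far as a gap (0.1 kcal/mol); the 0.4 kcal/mol comes from the spread of the gaps' moves and says nothing of the error of either level.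

For this pair the gap's move is 0.3 kcal/mol: within the 0.4 kcal/mol that covers eight cases of ten; the difluoromethyl member has the lower barrier at M06-2X/def2-TZVP; at ωB97M-V/def2-TZVP the two are too close to call.

How often such an estimate holds was counted on some computed cases of the class; for further cases it may hold less often.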